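How does this ring give up carbon dioxide, and how high is the climb?

Good question, and the drawing alone can take us some distance, so let us begin there. Here is the step: `CC(C)C[C:3]1=[CH:1][CH2:9][C:7](=O)[O:4][C@H:5]1C>>CC(C)C/[C:3]([CH:1]=[CH2:9])=[CH:5]\C.O=[C:7]=[O:4]`. Look first at what sits on each ring atom. C3 carries the isobutyl group and is joined by the ring double bond to C1. C1 bears one hydrogen and is bonded to C9, a methylene carbon. C9 is bonded to C7, the carbonyl carbon, and C7 is bonded in turn to the ring oxygen O4. O4 is bonded to C5, a stereogenic carbon that carries a methyl group and one hydrogen. C5 is bonded back to C3. The ring as drawn has six atoms.

The step drawn here, read from left to right, is a retro-hetero-Diels-Alder loss of carbon dioxide from a 3,6-dihydro-2-pyranone to a diene.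

Now compare the two sides of the arrow. On the right stand two molecules. One is carbon dioxide, `O=[C:7]=[O:4]`, built from C7, O4 and the carbonyl oxygen. The other is the diene `[CH2:9]=[CH:1]/[C:3](=[CH:5]/C)CC(C)C`, with a methylene end at C9, the isobutyl group on C3 and the methyl group on C5. Four of the ring atoms, C9, C1, C3 and C5, stay in the diene. Two bonds break, C9-C7 and C5-O4. C9-C1 rises to a double bond, and so does C3-C5. C1-C3 drops to a single bond. O4-C7 rises to a double bond in the carbon dioxide. Two questions are worth carrying along the path: where does the transition state lie, and do the two breaking bonds go together or one after the other?

Take a forecaster who sees the drawing and no numbers. The forecaster reasoned that electrons would move around the ring through one transition state, and it expected a path of one stage with no intermediate. The forecaster thought that stretching C5-O4 would build positive character on C5. The neighbouring double bond and the methyl group should stabilize that character. C9-C7 was thought to gain much less from polarization. The forecaster concluded that C5-O4 would run ahead of C9-C7. The forecaster pictured both breaking bonds stretched to about the middle of their breaking, and it judged the transition state to be central. The forecaster reasoned that a ring with only alkyl substituents would need thermal energy, and it judged the height of the barrier on that ground.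

Now the calculation. What follows is electronic energy at B3LYP-D3(BJ)/def2-SVP in the gas phase wherever nothing else is named, with each barrier counted from the minimum at the reactant end of the path. Charges are IAO charges and bond orders are Wiberg bond orders in the IAO basis.

How many stages does the path have? The blind forecast that the path would run in one stage holds: the path has a single stage.

Where does the saddle point lie? The transition state comes at 52% of the stretch of the path in which the bonds change. What do the two breaking bonds look like in this region of the path? 51% into the stretch of the path in which the bonds change, the electronic energy at B3LYP-D3(BJ)/def2-SVP in the gas phase stands at 32.9 kcal/mol above the minimum at the reactant end of the path; C9-C7 is 1.72 Å long (bond order 0.67), C5-O4 is 2.21 Å long (0.27). The blind forecast that the transition state would be central holds: judged by how far the bond changes have come, the transition state is central.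

Now take the two breaking bonds one at a time. C5-O4 is half changed at 38% of the stretch of the path in which the bonds change, and C9-C7 is half changed at 63% of that stretch. As to their sequence, the blind forecast that C5-O4 would change before C9-C7 along the path holds: along the path C5-O4 changes before C9-C7.

How high is the climb, then? The path itself shows a 32.9 kcal/mol barrier in electronic energy above the minimum at the reactant end of the path at B3LYP-D3(BJ)/def2-SVP in the gas phase. Beside it stands a 39.6 kcal/mol barrier in electronic energy above the minimum at the reactant end of the path at ωB97M-V/def2-TZVP//B3LYP-D3(BJ)/def2-SVP in the gas phase. On the height, the blind forecast of 37.0 kcal/mol for the barrier in electronic energy above the minimum at the reactant end of the path at B3LYP-D3(BJ)/def2-SVP in the gas phase lies 4.1 kcal/mol over the calculated value.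

Next, look at what remains of the two breaking bonds toward the close of the stretch. 99% into the stretch of the path in which the bonds change, the electronic energy at B3LYP-D3(BJ)/def2-SVP in the gas phase stands at 14.6 kcal/mol above the minimum at the reactant end of the path; C9-C7 is 2.39 Å long (bond order 0.08), C5-O4 is 2.51 Å long (0.02). At 99% of that stretch the path is not yet at its end: the energy there lies 15.6 kcal/mol above the minimum at the product end of the path. The step has a reaction energy in electronic energy between the minima at the two ends of the path at B3LYP-D3(BJ)/def2-SVP in the gas phase that comes to -1.0 kcal/mol.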